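`C[C:6](=[O:5])[C@@H:2](c1cccnc1)[SiH3:3]`

Start at the reacting atoms. C2 carries one hydrogen, the silyl group with Si3 and a pyridine ring, joined through the ring carbon meta to the ring nitrogen. Its remaining bond goes to C6, the carbonyl carbon of an acetyl group, double-bonded to O5 and carrying a methyl group. The step as drawn: `C[C:6](=[O:5])[C@@H:2](c1cccnc1)[SiH3:3]>>C/[C:6]([O:5][SiH3:3])=[CH:2]/c1cccnc1`. The step drawn here, read from left to right, is a 1,3-shift of a silyl group from carbon to oxygen.

The left side is a ketone with the silyl group on the carbon alpha to the carbonyl, and C2 is a stereocentre as drawn, with four different substituents. The right side is a silyl enol ether, in which O5 bridges C6 and Si3. New on the product side is the Si3-O5 bond. Gone is the Si3-C2 bond: the silicon passes from C2 to O5. C2-C6 rises to a double bond and C6-O5 drops to a single bond. In the product, C2 is an alkene carbon bearing its hydrogen and the pyridine ring, and C6 is an alkene carbon bearing the methyl group and O5. The stereocentre at C2 is gone. The double bond is drawn with the methyl group trans to the pyridine ring.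

The energies are electronic, in the gas phase; the two levels differ in how the energy is computed, not in the structures: the geometries are those of B3LYP-D3(BJ)/def2-SVP; reaction energies are differences between the reactant and the product, each at its lowest located minimum. From B3LYP-D3(BJ)/def2-SVP to B3LYP-D3(BJ)/def2-TZVP this step's reaction energy goes from -9.7 kcal/mol to -12.7 kcal/mol, a shift of -3.0 kcal/mol. Among the 203 steps counted for this class, the median shift is -2.5 kcal/mol and eight of ten fall between -3.3 kcal/mol and -1.8 kcal/mol; this step is among those counted and lies inside that span. For a further step in this class, take 2.5 kcal/mol off its reaction energy at B3LYP-D3(BJ)/def2-SVP to estimate the one at B3LYP-D3(BJ)/def2-TZVP, usually to within 0.8 kcal/mol (how far that span reaches from its median); what the margin covers is the shift's spread among the counted steps, not the error of either level. This step by the rule: -9.7 kcal/mol less 2.5 kcal/mol comes to -12.2 kcal/mol; the calculation at B3LYP-D3(BJ)/def2-TZVP has -12.7 kcal/mol, a gap of 0.5 kcal/mol, inside the margin.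

How often such an estimate holds was counted on some computed cases of the class; for further cases it may hold less often.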